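`[CH:8]#[CH:2].c1cc(O[BH:6]Oc2ccoc2)co1>>c1cc(O[B:6](Oc2ccoc2)[CH:8]=[CH2:2])co1`

`[CH:8]#[CH:2].C1CC1O[BH:6]OC1CC1>>C1CC1O[B:6](OC1CC1)[CH:8]=[CH2:2]`

Read from left to right, both reactions drawn here are of one class: each is a hydroboration of an alkyne by a free monomeric borane, boron and hydrogen adding to one side over four centres.

A single group separates the two structures: the substituent on the borane oxygen atoms is a 3-furyl ring in the 3-furyl member and a cyclopropyl ring in the cyclopropyl member. The 3-furyl ring has five members, four carbons and one oxygen, and is attached through a carbon that is not bonded to the ring oxygen. The cyclopropyl ring has three carbons and is attached through one of them. The alkyne partner is the same in both reactions: ethyne, whose atoms C8 and C2 each carry one hydrogen. In each borane, B6 bears H6 and two oxygen atoms, and each oxygen carries one copy of the changed group. In both reactions, C8-B6 forms, C2-H6 forms, and B6-H6 breaks. C8-C2 is a triple bond in ethyne and a double bond in the product. The changed group stands on no reacting atom, nor directly on one: an oxygen lies between it and B6, and that oxygen keeps its bond to B6 throughout. Each product is a vinylboronic ester. Its B6 bears the two oxygen substituents of the starting borane and the vinyl group through C8, and C2 is a terminal methylene carbon that includes H6.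

The two barriers have the same kind of zero: the separated molecules; a gap is called only where it is larger than 1.0 kcal/mol; the numbers compared are electronic energies in the gas phase; the energies at both levels rest on the geometries optimised at B3LYP-D3(BJ)/def2-SVP.

At M06-2X/def2-TZVP, the 3-furyl member has a barrier of 26.1 kcal/mol and the cyclopropyl member one of 31.9 kcal/mol, a gap of 5.8 kcal/mol with the 3-furyl member as the lower.

At ωB97M-V/def2-TZVP one finds a barrier of 25.4 kcal/mol for the 3-furyl member and of 31.6 kcal/mol for the cyclopropyl member: the two lie 6.2 kcal/mol apart, and the 3-furyl member has the lower barrier.

With the change of level the 3-furyl member's barrier moves by -0.7 kcal/mol and the cyclopropyl member's by -0.3 kcal/mol: the gap (the cyclopropyl member's barrier less the 3-furyl member's) goes from +5.8 kcal/mol to +6.2 kcal/mol and so moves by 0.4 kcal/mol.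

With 44 pairs of 38 reactions of this class counted, by size, the median move is 0.3 kcal/mol for a barrier and 0.2 kcal/mol for a gap, and eight gaps of ten move by 0.4 kcal/mol or less; 26 of the pairs have a gap that is called at M06-2X/def2-TZVP: at ωB97M-V/def2-TZVP the order is kept in 23 of these, turned round in none and too close to call in 3; this pair is one of those counted.

For a further pair of this class, the gap at M06-2X/def2-TZVP stands for the gap at ωB97M-V/def2-TZVP, give or take 0.4 kcal/mol in eight cases of ten; the barriers themselves move somewhat further: 0.3 kcal/mol in the median against 0.2 kcal/mol, less than twice as far; these numbers leave aside how near either level comes to the truth.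

For this pair the gap's move is 0.4 kcal/mol: within the 0.4 kcal/mol that covers eight cases of ten; and the order stands: the lower barrier is the 3-furyl member's at M06-2X/def2-TZVP and at ωB97M-V/def2-TZVP.

How often such an estimate holds was counted on some computed cases of the class; for further cases it may hold less often.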